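The exam question: when `N#CCN=[N+]=[N-]` adds to `C#CCC(=O)OCC`, which of the two possible ring closures has the lower barrier, and how do their transition states differ? Both paths start from the same two molecules and make the same kind of ring; they differ in which end of the azide meets which end of the alkyne. With labels, the azide is `N#CC[N:6]=[N+:3]=[N-:5]` and the alkyne is `CCOC(=O)C[C:7]#[CH:4]`. In the azide, N6 is the substituted nitrogen, bearing a methylene group that carries the cyano group; N3 is the central nitrogen, and N5 is the terminal one. In the alkyne, C4 is the terminal carbon, bearing hydrogen, and C7 is the substituted carbon, bearing a methylene group that leads to the ester group. Both products hold a ring of five atoms, two carbons and three nitrogens.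

On the substituted carbon at terminal nitrogen path, `N#CC[N:6]=[N+:3]=[N-:5].CCOC(=O)C[C:7]#[CH:4]>>CCOC(=O)C[c:7]1[n:5][n:3][n:6](CC#N)[cH:4]1`, the new bonds are N5-C7 and N6-C4. On the substituted carbon at substituted nitrogen path, `N#CC[N:6]=[N+:3]=[N-:5].CCOC(=O)C[C:7]#[CH:4]>>CCOC(=O)C[c:7]1[n:6](CC#N)[n:3][n:5][cH:4]1`, the new bonds are N6-C7 and N5-C4. In `CCOC(=O)C[c:7]1[cH:4][n:6](CC#N)[n:3][n:5]1`, C4 stands between N6 and C7 in the ring; in `CCOC(=O)C[c:7]1[cH:4][n:5][n:3][n:6]1CC#N`, N6 and C7 are direct neighbours. On either path C4 and C7 remain bonded to each other, N3 remains bonded to N5 and N6, and the cyano and ester groups are drawn alike on both sides.

Three questions are open. Which path has the lower barrier, and by how much? How do the alkyne carbons carry charge at each transition state, and how evenly do the two new bonds form on each path? And does the reaction energy run the same way as the barrier?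

The transition states come next, and by bond order is meant the Wiberg bond order in the IAO basis, by charge the IAO charge, at B3LYP-D3(BJ)/def2-SVP. On the substituted carbon at terminal nitrogen path, C4 is the carbon meeting N6 and C7 is the carbon meeting N5. Its transition state has a charge of -0.18 e on C4 at the transition state of the substituted carbon at terminal nitrogen path and a charge of -0.03 e on C7. On the substituted carbon at substituted nitrogen path the ends are exchanged: C7 meets N6 and C4 meets N5. The calculation places there a charge of 0.01 e on C7 at the transition state of the substituted carbon at substituted nitrogen path and a charge of -0.21 e on C4.

How high do the two transition states stand? Unless something else is named, an energy here is an electronic energy at ωB97M-V/def2-TZVP on geometries from B3LYP-D3(BJ)/def2-SVP in the gas phase and a barrier is counted from the separated molecules. Set side by side, going from the substituted carbon at substituted nitrogen path to the substituted carbon at terminal nitrogen path raises the barrier in electronic energy above the separated molecules at ωB97M-V/def2-TZVP//B3LYP-D3(BJ)/def2-SVP in the gas phase by 3.8 kcal/mol, from 15.2 kcal/mol to 19.0 kcal/mol. On the question of the fork, the substituted carbon at substituted nitrogen path is favoured over the substituted carbon at terminal nitrogen path, of the paths computed.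

How far has each reaction come at its transition state? The transition state is early in both paths. What about the progress of the forming bonds and the charges on the azide ends? The two paths are about the same in the mean share of their change in bond order that the two forming bonds have made, the charge on N6 and the charge on N5, all at the transition state. Next comes the balance between the two new bonds on each path. The synchronicity at the transition state of the substituted carbon at substituted nitrogen path, 0.90, is smaller than that at the transition state of the substituted carbon at terminal nitrogen path, 1.00. Bond by bond, N5-C7 and N6-C4 are about equally far along at the transition state of the substituted carbon at terminal nitrogen path.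

Now the products. Does the reaction energy run the same way as the barrier? The reaction energy in electronic energy between the separate, relaxed molecules of the two sides at ωB97M-V/def2-TZVP//B3LYP-D3(BJ)/def2-SVP in the gas phase on the substituted carbon at terminal nitrogen path, -76.7 kcal/mol, is higher than that on the substituted carbon at substituted nitrogen path, -78.5 kcal/mol.

How far does the gap hang on the method? The barrier in electronic energy above the separated molecules at B3LYP-D3(BJ)/def2-SVP in the gas phase on the substituted carbon at substituted nitrogen path, 8.1 kcal/mol, is lower than that on the substituted carbon at terminal nitrogen path, 13.3 kcal/mol.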